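The forecaster could see the drawn structures, the list of bonds that change, and the level and medium of the calculation. It could see none of the calculation's numbers. The step in front of it was `c1ccc([C@@H:9]2[CH:3]=[CH:8][S:1]2)cc1>>c1ccc(/[CH:9]=[CH:3]/[CH:8]=[S:1])cc1`.

The reactant holds a four-membered ring with one sulfur atom, and a phenyl group stands on the saturated ring carbon. In the labels, S1 is bonded to C8 and C9, C8 is double-bonded to C3, and the phenyl group is on C9. The product is an open chain that keeps the phenyl group on C9. S1-C9 breaks, C3-C9 rises to a double bond, S1-C8 rises to a double bond, and C8-C3 drops to a single bond.

As drawn, from left to right, this step is a four-electron ring opening of a 2H-thiete.

How high should the barrier be? The forecaster reasoned that the phenyl group would stabilize C9 through conjugation as the bond to sulfur opens. It argued that sulfur would make the breaking bond long and relatively weak. The forecaster concluded that the barrier should lie below that of the bare ring.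

How far should the breaking bond stretch before the top of the path? The forecaster pictured a clearly stretched bond between sulfur and carbon, with the array of reacting atoms still compact.

Where on the path should the transition state lie? The forecaster judged that the conjugated product would be roughly comparable in energy to the reactant. It expected a transition state neither early nor late, with the reorganization of the bonds about midway.

The energies come now. Unless something else is named, an energy here is an electronic energy at ωB97M-V/def2-TZVP on geometries from B3LYP-D3(BJ)/def2-SVP in the gas phase, and a barrier is counted from the reactant at its lowest located minimum. The step as a whole carries a reaction energy in electronic energy between the separate, relaxed molecules of the two sides at ωB97M-V/def2-TZVP//B3LYP-D3(BJ)/def2-SVP in the gas phase that comes to -7.2 kcal/mol. At this level the step is more downhill than the forecast of roughly comparable energies suggested. For the climb, the calculation gives a barrier of 21.9 kcal/mol in electronic energy above the reactant at its lowest located minimum at ωB97M-V/def2-TZVP//B3LYP-D3(BJ)/def2-SVP in the gas phase. The blind forecast of 29.0 kcal/mol for the barrier in electronic energy above the reactant at its lowest located minimum at ωB97M-V/def2-TZVP//B3LYP-D3(BJ)/def2-SVP in the gas phase lies 7.1 kcal/mol over the calculated value.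

The next question is the stretch of the breaking bond. The optimised structures have S1-C9 measuring 1.91 Å at the reactant end of the path, and then S1-C9 measuring 2.48 Å at the transition state. The forecast of 2.35 Å for S1-C9 is 0.13 Å shorter than the calculated value and counts as a hit.

What happens to the electrons and the bonds along the way? The bond orders are of Wiberg's kind, in the IAO basis and the charges are IAO charges, at B3LYP-D3(BJ)/def2-SVP. The sulfur end of the breaking bond has 0.09 e on S1 at the reactant end of the path, against -0.09 e on S1 at the transition state. Its carbon end has -0.14 e on C9 at the reactant end of the path, against -0.04 e on C9 at the transition state.

How far have the bonds come at the top? Along the path the bonds change in one stage. The breaking bond shows a bond order of 0.53 for S1-C9 at the transition state, and S1-C9 has covered 51% of the way to its product bond order. The other three bonds stand at a bond order of 1.33 for S1-C8, a bond order of 1.21 for C3-C9 and a bond order of 1.63 for C8-C3. The blind forecast that the transition state would be central holds: this is a central transition state.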